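`F[C:7]([CH:4]=[CH2:2])=[CH2:1].COC(=O)[C:8](SC)=[CH2:9]`

Two new carbon-carbon bonds have to be made, and no bond has to be broken outright: C2-C8 forms between a methylene end of one molecule and the substituted alkene carbon of the other, C1-C9 forms between the two remaining methylene ends, C2-C4, C7-C1 and C8-C9 each drop to a single bond, and C4-C7 rises to a double bond. One partner is the diene `F[C:7]([CH:4]=[CH2:2])=[CH2:1]`, an open chain of four carbons running C1, C7, C4, C2. C1 and C2 are its unsubstituted methylene ends, and C4 carries one hydrogen. C7 carries the fluorine atom, so the only substituent of the diene sits on an inner carbon, bonded directly to C1 and C4. The other partner is the alkene `COC(=O)[C:8](SC)=[CH2:9]`. Its C9 is a bare methylene carbon. Its C8 carries no hydrogen and bears two groups: a methyl ester group, attached through its carbonyl carbon, and a methylthio group, attached through sulfur. Both groups therefore sit directly on a reacting atom, and C9 bears neither. The product, `COC(=O)[C@@:8]1(SC)[CH2:2][CH:4]=[C:7](F)[CH2:1][CH2:9]1`, is a cyclohexene that holds every atom of both molecules, with the six ring atoms in the order C8, C2, C4, C7, C1, C9. The fluorine atom stays on C7, now an alkene carbon of the ring, and C4 keeps its hydrogen as the other alkene carbon. C1, C2 and C9 are ring methylene carbons. C8 is now a quaternary stereocentre that keeps the ester group and the methylthio group, with C2 and C9 as its ring neighbours. Two ring atoms lie between C7 and C8 along either path round the ring, so the fluorine-bearing carbon and the carbon with the two groups stand opposite each other. As drawn, this reaction is a Diels-Alder reaction; a card of that class is counted over 38 such reactions that we have computed ourselves, each with a path that joins its two ends; all of them are computed here along the path that puts the dienophile's carbonyl, cyano or nitro group exo (away from the diene's inner carbons) and places the carbon that bears it 1,4 to the diene's substituted carbon on the new ring, and pair a 2-substituted open-chain diene with a 1,1-disubstituted alkene. The level is ωB97M-V/def2-TZVP//B3LYP-D3(BJ)/def2-SVP in the gas phase, the energies are electronic, and a barrier counts from the separated molecules. From 14.9 kcal/mol to 18.5 kcal/mol run the middle eight tenths of the card's barriers; the median of all is 16.8 kcal/mol. The card's test on itself: each member is left out in turn and given the median of the others; the mean absolute error is 1.4 kcal/mol, and 82% of the estimates lie within two kcal/mol. Left out in its turn, this reaction is given 16.6 kcal/mol. Calculated, the barrier is 22.1 kcal/mol. Against the card's middle eight tenths this barrier lies over the span's upper end. The estimate is 5.5 kcal/mol too low; this miss is larger than the card's mean error, 1.4 kcal/mol. At the saddle point, for C2-C8 eight of ten of the card's reactions have 2.51 Å to 2.79 Å, the card estimates 2.61 Å, and the calculation gives 2.92 Å; for C1-C9 eight of ten of the card's reactions have 1.99 Å to 2.09 Å, the card estimates 2.04 Å, and the calculation gives 1.91 Å. By how far its bonds have changed, this is an early transition state.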